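`N#C[C:4]#[N+:5][O-:2].C[C:9](C)=[CH:1]Cl`

The ring in which the bonds change at the saddle point has five atoms, C4, N5, O2, C1 and C9, and it belongs to this reaction: `N#C[C:4]#[N+:5][O-:2].C[C:9](C)=[CH:1]Cl>>C[C:9]1(C)[C:4](C#N)=[N:5][O:2][C@@H:1]1Cl`. Take the left-hand partner, a nitrile oxide carrying a cyano group. Its carbon C4 is triple-bonded to N5, N5 is bonded to O2, N5 bears a formal positive charge and O2 a formal negative one, and the cyano group hangs on C4. The other partner is a small alkene: C9 carries two methyl groups, C1 carries a chlorine and a hydrogen, and a double bond joins C9 to C1. The two ends of the first partner, C4 and O2, have to reach the two ends of the second, C9 and C1. Two pairings are possible on a drawing, and the product as drawn shows which one this step takes: C4 goes to C9 and O2 goes to C1.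

Read across to the product and the bookkeeping is plain. C4-C9 forms, joining the carbon with the cyano group to the carbon with the two methyl groups. O2-C1 forms, which puts oxygen and chlorine on the same carbon. C4-N5 drops to a double bond, and that double bond stays in the ring. C9-C1 drops to a single bond. The chain from C4 through N5 to O2 stays unbroken, and every atom of both starting molecules is in the product. C9 ends up with four carbon neighbours, and C1 is the one stereocentre in the drawn product.

Energies are electronic, at B3LYP-D3(BJ)/def2-SVP; the barrier is counted from the complex of the two partners; each number in a solvent rests on single points at the gas-phase geometries and is set against the gas phase; 0.5 kcal/mol or less counts as about the same. The calculation gives this step a barrier of 18.5 kcal/mol in the gas phase. C1 carries its chlorine and its hydrogen through this step, and C9 its two methyl groups. The conductor-like model lowers the barrier by 0.6 kcal/mol in acetonitrile and lowers it by 0.3 kcal/mol in toluene: the second counts as about the same as in the gas phase. The cyano group on C4 keeps its triple bond in reactant and product as drawn. SMD lowers the barrier by 0.5 kcal/mol in acetonitrile and raises it by 0.3 kcal/mol in toluene: both count as about the same as in the gas phase. Between the conductor-like model and SMD the barrier differs most for toluene: by 0.6 kcal/mol, SMD's being the higher. The charges are IAO charges. The labelled atoms are C4, N5 and O2 of the nitrile oxide and C9 and C1 of the alkene, and at them C4-C9 forms, O2-C1 forms, C4-N5 drops to a double bond and C9-C1 drops to a single bond. The labelled atoms bear 0.20 e less charge, whatever its sign, at the transition state than at the reactant end of the path. In every 100 steps computed alike whose labelled atoms bear over 0.10 e less charge, signs aside, at the transition state, acetonitrile in the conductor-like model lowers the barrier in 31, raises it in 33 and leaves it about the same in 36: this step belongs to the 31 with the lower barrier; in SMD acetonitrile leaves this step's barrier about the same.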